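In `COC[N:5]=[N+:1]=[N-:4].CN(C)[C:3]#[C:7]C>>COC[n:5]1[n:1][n:4][c:3](N(C)C)[c:7]1C`, the azide nitrogen N5 carries a methoxymethyl group, with the methylene carbon directly on N5 and the methoxy oxygen on that carbon. The alkyne has two different ends: C3 bears a dimethylamino group through its nitrogen, and C7 bears a methyl group. The step drawn here, read from left to right, is a 1,3-dipolar cycloaddition of an azide to an alkyne. The azide is a chain of three nitrogens, N5, N1 and N4, drawn with a positive formal charge on the central N1 and a negative formal charge on the terminal N4. Two bonds form: N5-C7 joins the substituted azide nitrogen to the methyl-bearing alkyne carbon, and N4-C3 joins the terminal azide nitrogen to the amino-bearing alkyne carbon. The product has a new five-membered ring, a triazole of three nitrogens and two carbons. The C7-C3 triple bond of the alkyne is now a ring bond, and N1 and N4 carry no formal charge. Geometries from B3LYP-D3(BJ)/def2-SVP; on them electronic energies in the gas phase, barriers from the complex of the two partners. 24.4 kcal/mol at B3LYP-D3(BJ)/def2-SVP, 28.4 kcal/mol at ωB97M-V/def2-TZVP: this step's barrier moves by +4.0 kcal/mol between the two. In its class the 93 steps computed alike have a median move of +3.9 kcal/mol; between +3.0 kcal/mol and +5.0 kcal/mol fall eight of ten moves: this step lies inside that span. For a next step computed alike expect the barrier at ωB97M-V/def2-TZVP within 1.1 kcal/mol of its barrier at B3LYP-D3(BJ)/def2-SVP plus the class's median: in eight of ten cases or more a counted step stayed within the allowance. By themselves this step's two barriers differ by 4.0 kcal/mol; the sum with the median is 28.3 kcal/mol, 0.1 kcal/mol the distance left: within the allowance. The 93 steps counted include this step.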